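`O=c1o[cH:1][cH:5][cH:7][c:8]1C(F)(F)F.c1csc([C:4]#[CH:6])c1>>O=C1O[C@H:1]2[CH:5]=[CH:7][C@:8]1(C(F)(F)F)[CH:6]=[C:4]2c1cccs1`

`O=c1o[cH:1][cH:5][cH:7][c:8]1C(F)(F)F.[CH:6]#[CH:4]>>O=C1O[C@H:1]2[CH:5]=[CH:7][C@:8]1(C(F)(F)F)[CH:6]=[CH:4]2`

The two reactions drawn here belong to one class: read from left to right, each is a Diels-Alder reaction of a 2-pyrone with an alkyne.

Single change between the two: the group on C4 of the alkyne, a thiophene ring in the 2-thienyl member, a hydrogen in the hydrogen member. Everything else in the two drawings is identical. The pyrone is common to both members: a six-membered ring of the carbonyl carbon, the ring oxygen, then C1, C5, C7 and C8, with C1 bonded to the ring oxygen and C8 bonded to the carbonyl carbon. C8 carries a trifluoromethyl group; C1, C5 and C7 each carry a hydrogen. The partner is an alkyne, C4 triple-bonded to C6, with a hydrogen on C6 in both members. In the 2-thienyl member the thiophene ring is attached to C4 through the ring carbon next to sulfur. The partner in the hydrogen member is acetylene.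

Two bonds form, C8-C6 and C1-C4, and no bond breaks. Inside the pyrone ring, C8-C7 and C5-C1 each drop to a single bond and C7-C5 rises to a double bond. C6-C4 is triple in the alkyne and double in the product. The changed group sits directly on a reacting atom: C4 is one end of the new C1-C4 bond. Each product is a bridged bicyclic lactone with C1 and C8 as bridgeheads, joined by three two-atom bridges: the ring oxygen with the carbonyl carbon, C5 with C7, and C6 with C4.

A barrier means, for both members, the height above the separated molecules; each structure is optimised at B3LYP-D3(BJ)/def2-SVP, and the harmonic frequencies are computed on it at the same level; which barrier is the lower is said only for gaps over 1.0 kcal/mol; the level and the medium stay the same throughout: B3LYP-D3(BJ)/def2-SVP, in the gas phase; the free energies are for 298.15 K, each molecule taken as an ideal gas at 1 atm; two freely moving molecules have become one body at the saddle point, which trades translation and rotation for vibration, and the free energy counts this trade where the electronic energy does not.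

The 2-thienyl member comes to a barrier of 18.3 kcal/mol in electronic energy, the hydrogen member to one of 17.9 kcal/mol; the gap, 0.4 kcal/mol, is too close to call.

The barriers in free energy are 31.8 kcal/mol for the 2-thienyl member and 29.7 kcal/mol for the hydrogen member, a gap of 2.1 kcal/mol with the hydrogen member as the lower.

With the change of the kind of energy the 2-thienyl member's barrier moves by +13.5 kcal/mol and the hydrogen member's by +11.8 kcal/mol; taken as the hydrogen member's barrier less the 2-thienyl member's, the gap is -0.4 kcal/mol in electronic energy and -2.1 kcal/mol in free energy, a move of 1.7 kcal/mol.

Over 533 counted pairs, made of 315 reactions of this class, a single barrier moves by a median of 13.3 kcal/mol, the gap of a pair by a median of 0.6 kcal/mol, signs left aside; eight of ten gaps keep within 1.9 kcal/mol; the order that is called in electronic energy, in 344 pairs, stands in free energy in 265, is turned round in 4 and is too close to call in 75; the count holds this pair too.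

Turning to a further pair of the class, the gap in free energy is usually found within 1.9 kcal/mol of the gap in electronic energy; against a gap's 0.6 kcal/mol, a barrier's own median move is 13.3 kcal/mol: twice as much or more; what is counted is how the change of the kind of energy carries through a pair, not the error of the harmonic treatment.

This pair's gap moves by 1.7 kcal/mol, within the 1.9 kcal/mol that eight of ten keep; in electronic energy the two are too close to call; in free energy the hydrogen member has the lower barrier.

How often such an estimate holds was counted on some computed cases of the class; for further cases it may hold less often.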